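In the reaction `C/[CH:3]=[CH:9]/[CH:8]=[CH:7]/COC/[CH:6]=[CH:4]/C(F)(F)F>>C[C@@H:3]1[CH:9]=[CH:8][C@@H:7]2COC[C@@H:6]2[C@H:4]1C(F)(F)F`, a methyl group sits on C3, a methylene group on C7, another methylene group on C6 and a trifluoromethyl group on C4, while C9 and C8 carry hydrogen alone. The two methylene groups are joined through one oxygen atom, so a chain of three atoms links C7 to C6, and the oxygen stands two bonds from each of them. As drawn, from left to right, this step is an intramolecular Diels-Alder reaction. In the open-chain reactant, C3, C9, C8 and C7 make up the diene, with the double bonds C3-C9 and C8-C7 joined by the single bond C9-C8. C6 and C4 make up the alkene at the other end of the chain. All three double bonds are drawn trans, and each of the six carbons C3, C9, C8, C7, C6 and C4 bears one hydrogen.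

Two new bonds form, C3-C4 and C7-C6. The new bond C3-C4 joins the methyl-bearing end of the diene to the carbon that bears the trifluoromethyl group. The new bond C7-C6 joins the two carbons that bear the methylene groups of the chain. C3-C9, C8-C7 and C4-C6 each drop to a single bond, and C9-C8 rises to a double bond. No atom leaves the molecule, so reactant and product are isomers, and the product has one carbon-carbon double bond where the reactant has three. The methyl group, the trifluoromethyl group and the oxygen chain keep all their own bonds. In the product, C3, C9, C8, C7, C6 and C4 make a six-membered ring. C7, the two methylene carbons, the oxygen and C6 make a five-membered ring, and the two rings share C7-C6. The methyl and trifluoromethyl groups now stand on the neighbouring ring atoms C3 and C4. C3, C7, C6 and C4 are stereocentres, each drawn with a defined configuration.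

Counted from the minimum at the reactant end of the path, the energies are electronic, at B3LYP-D3(BJ)/def2-SVP in the gas phase; how far a bond has come is measured by the share made of its change in Wiberg bond order from end to end of the path. 19.4 kcal/mol is the barrier, -36.5 kcal/mol the reaction energy. The saddle point has C3-C4 at 2.38 Å (bond order 0.32) and C7-C6 at 2.16 Å (bond order 0.38). There the two forming bonds have come 35% of their way on the mean; in its class, 166 steps computed alike, the median is 35% and eight of ten lie between 33% and 38%: this step lies inside that span. These steps split at their median reaction energy, -36.3 kcal/mol: the more downhill half has its saddle points at a median of 34%, the other half at 37%: in this class the bonds have come less far at the saddle points of the more downhill steps; this step is of the more downhill half. Three classes, computed alike and ordered by their median reaction energies, each with that median and, behind it, the median of how far the bonds have come at its saddle points: this step's class, 166 steps: -36.3 kcal/mol, 35%; a six-electron ring closure of a dienylketene to a cyclohexa-2,4-dienone, 94 steps: -28.2 kcal/mol, 28%; a loss of carbon monoxide from a furan-2,3-dione to an alpha-oxoketene, 158 steps: +18.8 kcal/mol, 69%. In this step's class the bonds have come within 3 points of the class's median in eight of ten or more of the steps: so much to allow for on a next step of the class; less far the more downhill that next step is.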